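Start at the chlorine on the benzene ring and walk inward: `[C:9]([NH:5][c:10]1[n:2]c2cc(Cl)ccc2[nH:4]1)([C@H:8]1[N:6](CC[CH2:7]1)C1CCOCC1)=[O:1]`. That benzene ring is fused to an imidazole ring whose carbon C10 sits between N2 and the ring nitrogen carrying H4. From C10 the path goes to N5, which carries H5, and on to C9, the carbonyl carbon with O1. C9 is bonded to C8 of a pyrrolidine ring; C8 has N6 on one side and C7 on the other, and N6 carries a tetrahydropyran ring. The moving part is C9-N5. What happens here is a rotation about the bond from carbon to nitrogen of an N-aryl amide. Everything after the forecast comes from one source. OrbMol v2 (a neural network potential) supplied both geometries and energies.

The forecaster took C9-N5 as a bond with partial double-bond character and reasoned that turning it had to break the overlap between the lone pair on N5 and the carbonyl. The electron-poor heteroaryl ring on N5 competed for that lone pair, which the forecaster thought trimmed the intrinsic barrier a little against a simple alkyl amide. The start looked unusually well stabilised, with C10 on the side of O1, H4 reaching O1 through a hydrogen-bonded ring, H5 sitting by N6 in a weak contact, and the ring system lying coplanar with the amide. At the transition state the forecaster pictured the carbonyl plane roughly perpendicular to the groups on N5, with conjugation gone, the contact between H4 and O1 broken, N5 pyramidalised and C9-N5 stretched. Losing the hydrogen bond on top of the resonance put the barrier above that of a plain anilide, in the forecaster's view. In the end form C10 lay on the side of C8 and crowded the pyrrolidine, H5 beside O1 gained nothing, and only H4 folding back toward the basic N6 might recover some of the cost. The forecaster therefore placed the end clearly above the start.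

Now the numbers. Counting starts at the starting minimum, in gas-phase electronic energy. The calculation puts a 22.2 kcal/mol barrier on this turn. The barrier rests on a single starting conformer. The guess for the barrier, 19.0 kcal/mol, ended up 3.2 kcal/mol too low. The step ends 11.1 kcal/mol above its start, which leaves 11.1 kcal/mol for the reverse step. For end minus start the guess stood at 7.0 kcal/mol, 4.1 kcal/mol too low.

Next, the geometry at the amide. The side of O1 is held by C10 at the start and by H5 at the end. At the start the torsion O1-C9-N5-H5 is about 180°, at the saddle point 110°, at the end about 5°, and the torsion angle O1-C9-N5-C10 is about 0° at the start, -121° at the saddle point and about -175° at the end. At the transition state both groups on N5 lean away from O1, one on each face of the carbonyl plane. At the transition state C9-N5 measures 1.46 Å; it is 1.36 Å at the start and 1.39 Å at the end. The guess for the axis at the transition state, 1.44 Å, ended up 0.02 Å too short. The sum of the three bond angles at N5 moves from 360° through about 340° at the saddle point to 360°.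

On to the two contacts. The contact H5···N6 moves from 2.1 Å through 2.6 Å at the transition state to 3.9 Å. At the saddle point the contact H4···O1 measures 4.9 Å; it is 2.1 Å at the start and 4.6 Å at the end.

Two further motions ride along. The group joined through N5-C10 turns as well: the tilt about N5-C10, counted from flat, moves from about 0° through about 15° at the saddle point to about 45°. The group joined through C9-C8 turns as well: the torsion angle O1-C9-C8-C7 passes from about -70° through -16° at the saddle to about 15°.

One last item for these notes. Only one of the two paths over the top was computed. Keep the origin of the numbers in mind as well. The potential approximates ωB97M-V in def2-TZVPD.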